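What can I read off this step from its structures, and what becomes of its barrier between two kinds of calculation?

Look at the groups on the reacting atoms in the drawing: `CC(=O)/[CH:5]=[N+:7](/C)[O-:1].CO[CH:6]=[CH2:4]>>CO[C@H:6]1[C@@H:5](C(C)=O)[N:7](C)[O:1][CH2:4]1`. As drawn, from left to right, this step is a 1,3-dipolar cycloaddition of a nitrone to an alkene.

On the nitrone, C5 carries one hydrogen and an acetyl group, attached through its carbonyl carbon. C5 is doubly bonded to N7. N7 carries a methyl group and O1, and it has the formal positive charge. O1 has the formal negative charge and is bonded to nothing else. C5, N7 and O1 are the reacting stretch of this molecule.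

On the alkene, C6 carries one hydrogen and a methoxy group, attached through its oxygen. C4 is a methylene end with two hydrogens. C6 and C4 are joined by the double bond, and these two are the reacting atoms of this partner. The acetyl group and the methoxy group stay intact in the step.

Now pair the ends. Two bonds form: C5-C6 joins the carbon bearing the acetyl group to the carbon bearing the methoxy group, and O1-C4 joins the oxygen to the methylene end. C5-N7 drops to a single bond, and C6-C4 drops to a single bond.

The product is new in one ring of five atoms, holding O1, N7, C5, C6 and C4. No formal charge is left on N7 or O1, and C5 and C6 are now stereocentres.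

Gas phase, electronic energies, barriers from the separated molecules; the geometries come from B3LYP-D3(BJ)/def2-SVP. This step's numbers are for its exo transition state, which lies above the endo one. From B3LYP-D3(BJ)/def2-SVP to B3LYP-D3(BJ)/def2-TZVP this step's barrier goes from 13.4 kcal/mol to 18.8 kcal/mol: by +5.4 kcal/mol. Eight of ten of the 299 steps of its class computed alike show a move between +4.3 kcal/mol and +6.6 kcal/mol, with a median of +5.5 kcal/mol: this step lies inside that span. A next step of this class computed alike: its barrier at B3LYP-D3(BJ)/def2-SVP plus the class's median, give or take 1.2 kcal/mol, is what to expect at B3LYP-D3(BJ)/def2-TZVP: it held in eight of ten or more of these steps. Held against this step: the sum, 18.9 kcal/mol, lies 0.1 kcal/mol from the barrier at B3LYP-D3(BJ)/def2-TZVP, 18.8 kcal/mol: inside the allowance.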